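`CCC[C:5]#[N+:1][S-:9].c1csc([CH:4]=[CH2:2])c1`

Which bonds have to be made between C5 and C2 and between S9 and C4, and which others change, in `CCC[C:5]#[N+:1][S-:9].c1csc([CH:4]=[CH2:2])c1>>CCC[C:5]1=[N:1][S:9][C@H:4](c2cccs2)[CH2:2]1`?

The step drawn here, read from left to right, is a 1,3-dipolar cycloaddition of a nitrile sulfide to an alkene.

What are the two molecules? The nitrile sulfide `CCC[C:5]#[N+:1][S-:9]` has a linear-drawn chain of three reacting atoms: C5, N1 and S9. C5 is joined to N1 by a triple bond, N1 carries the formal positive charge, and S9, bound to N1, carries the formal negative charge. The alkene `[CH2:2]=[CH:4]c1cccs1` holds its double bond between C4 and C2.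

What sits at the reacting atoms? C5 bears a propyl group. S9 has N1 as its sole neighbour. C4 bears one hydrogen and a thiophene ring, attached through the ring carbon next to the ring sulfur. C2 is a methylene end with two hydrogens and no further group.

Which atoms join? C5-C2 forms, linking the propyl-bearing carbon to the methylene end. S9-C4 forms, linking the sulfur to the thiophene-bearing carbon.

What becomes of the multiple bonds? C2-C4 drops to a single bond. C5-N1 is drawn as a triple bond on the left of the arrow and as a double bond on the right.

What is new in the product `CCC[C:5]1=[N:1][S:9][C@H:4](c2cccs2)[CH2:2]1`? It holds a five-membered ring of C5, N1, S9, C4 and C2, and it carries no formal charges. The propyl group stands on the ring at C5 and the thiophene ring at C4. C4, now bonded to S9, is a stereocentre as drawn.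

Barriers from the complex of the two partners, in electronic energy, in the gas phase, on geometries optimised at B3LYP-D3(BJ)/def2-SVP. From the separated molecules this step's barrier at B3LYP/def2-SVP reads 11.8 kcal/mol; they first bind to a complex 2.2 kcal/mol below them, and from that complex the barriers here are counted. The depth of the complex is no sharp number here: in a double-zeta basis close partners borrow each other's basis functions, and that lowers both the complex and the transition state by a few kcal/mol against the separated molecules.

Between B3LYP/def2-SVP and B3LYP-D3(BJ)/def2-SVP this step's barrier moves by -1.2 kcal/mol: from 14.0 kcal/mol to 12.8 kcal/mol. Over 667 steps of the class, computed alike, that change has a median of -2.7 kcal/mol; its middle eight tenths run from -3.8 kcal/mol to -1.2 kcal/mol: this step lies at the upper edge of that span. For a next step of this class computed alike: add the class's median to the barrier at B3LYP/def2-SVP and allow for 1.5 kcal/mol: in eight of ten or more of these steps the sum lay that near the barrier at B3LYP-D3(BJ)/def2-SVP. This step's own sum, 11.3 kcal/mol, misses its barrier at B3LYP-D3(BJ)/def2-SVP by 1.5 kcal/mol: within the allowance; without the median added the miss is 1.2 kcal/mol; this step is itself among the 667 steps counted.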